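Start with the neighbours of the reacting atoms in `CC(C)[N:3]1[C:1](=[O:8])[C:4](=O)[CH:6]=[C:9]1c1ccccc1>>CC(C)/[N:3]=[C:9](\c1ccccc1)[CH:6]=[C:4]=O.[C-:1]#[O+:8]`: N3 carries an isopropyl group, C9 carries a phenyl ring, C6 carries one hydrogen, and C1 and C4 each carry a carbonyl oxygen, the one on C1 being O8. The step drawn here, read from left to right, is a loss of carbon monoxide from a pyrrole-2,3-dione to an imidoylketene.

What does the left side look like as a whole? It is a five-membered ring of N3, C1, C4, C6 and C9, with the two carbonyl carbons adjacent and a double bond between C6 and C9. Which bonds must break? Two of them: N3-C1 and C1-C4. Between them they cut C1 and O8 out of the ring.

What is the small molecule on the right, then? It is carbon monoxide, C1 and O8 alone, drawn with a negative charge on C1 and a positive charge on O8. C1-O8, a double bond on the left, is a triple bond on the right.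

And what do you see in the open chain? N3-C9 rises to a double bond, which makes N3 an imine nitrogen bearing the isopropyl group. C6-C9 drops to a single bond. C4-C6 rises to a double bond, and C4, with a second double bond to its oxygen, is now the central carbon of the ketene.

One level serves throughout, B3LYP-D3(BJ)/def2-SVP, and the energies are electronic; each barrier stands above the reactant at its lowest located minimum; the geometries are those optimised in the gas phase, and a solvent model enters by single-point energies on them. This step's barrier is 44.8 kcal/mol in the gas phase and 50.0 kcal/mol in a conductor-like polarizable continuum model of acetonitrile; the shift with the change of medium is +5.2 kcal/mol. In the class as counted, 245 steps, the barrier shifts by a median of +5.1 kcal/mol, in eight of ten steps by +4.0 kcal/mol to +6.0 kcal/mol; this step belongs to those counted and lies within that span. For a further step that belongs to this class, add 5.1 kcal/mol to the value in the gas phase, and the result estimates that step's barrier in the conductor-like model of acetonitrile; the margin that goes with the estimate is 1.1 kcal/mol (so far does the span reach from its median); that margin is on the change of medium alone. Worked through for this step, 44.8 kcal/mol plus 5.1 kcal/mol equals 49.9 kcal/mol, and the calculation in the conductor-like model of acetonitrile has 50.0 kcal/mol, so that 0.1 kcal/mol lies between the two, inside the margin; the barrier in the gas phase, left as it is, lies 5.2 kcal/mol from the value computed in the conductor-like model of acetonitrile.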